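A: Take `C[C:5]#[N+:9][N-:6]/[C:7](C)=[N:8]/c1ccc(Cl)cc1>>C[c:5]1[n:9][n:6][c:7](C)[n:8]1-c1ccc(Cl)cc1`; the bond to make is C5-N8, and nothing is drawn as breaking.

B: Walk me along the chain on the left.

A: C5 carries a methyl group and is triple-bonded to N9, which bears the plus charge. N9 is joined to N6, which bears the minus charge. N6 is joined to C7, which carries the second methyl group and is double-bonded to N8. N8 carries the chlorophenyl group.

B: And on the right?

A: The product ring has five atoms: C5, N9, N6, C7 and N8. Drawn with its double bonds at C5-N9 and N6-C7, the ring shows N6-C7 risen to a double bond. C7-N8 drops to a single bond.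

B: As drawn, from left to right, this step is a ring closure of an N-imidoyl nitrile imine to a 4H-1,2,4-triazole.

A: The saddle point and the minima on both sides were optimised at B3LYP-D3(BJ)/def2-SVP. Every other level here is a single point on those structures.

B: What is open, then? How high is the barrier at each level, and how large is the reaction energy?

A: Unless something else is named, an energy here is an electronic energy at B3LYP-D3(BJ)/def2-SVP in the gas phase, and a barrier is counted from the reactant at its lowest located minimum. The calculation has a barrier in electronic energy above the reactant at its lowest located minimum at B3LYP-D3(BJ)/def2-SVP in the gas phase that comes to 5.2 kcal/mol. Across the step it has a -50.8 kcal/mol reaction energy in electronic energy between the separate, relaxed molecules of the two sides at B3LYP-D3(BJ)/def2-SVP in the gas phase.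

B: What does PBE0-D3(BJ)/def2-SVP give?

A: It gives a barrier in electronic energy above the reactant at its lowest located minimum at PBE0-D3(BJ)/def2-SVP//B3LYP-D3(BJ)/def2-SVP in the gas phase that comes to 5.4 kcal/mol. For the whole step there is a -55.7 kcal/mol reaction energy in electronic energy between the separate, relaxed molecules of the two sides at PBE0-D3(BJ)/def2-SVP//B3LYP-D3(BJ)/def2-SVP in the gas phase. In electronic energy in the gas phase, the change from B3LYP-D3(BJ)/def2-SVP to PBE0-D3(BJ)/def2-SVP//B3LYP-D3(BJ)/def2-SVP moves the barrier, counted from the reactant at its lowest located minimum, by 0.1 kcal/mol, which counts as about the same.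

B: Next, ωB97X-D/def2-SVP?

A: Here the step has a barrier in electronic energy above the reactant at its lowest located minimum at ωB97X-D/def2-SVP//B3LYP-D3(BJ)/def2-SVP in the gas phase that comes to 5.4 kcal/mol. Its two sides are separated by a -57.6 kcal/mol reaction energy in electronic energy between the separate, relaxed molecules of the two sides at ωB97X-D/def2-SVP//B3LYP-D3(BJ)/def2-SVP in the gas phase. In electronic energy in the gas phase, the change from B3LYP-D3(BJ)/def2-SVP to ωB97X-D/def2-SVP//B3LYP-D3(BJ)/def2-SVP moves the barrier, counted from the reactant at its lowest located minimum, by 0.2 kcal/mol, which counts as about the same.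

B: Now one basis set after another: what about ωB97X-D/def2-TZVP?

A: That calculation has a barrier in electronic energy above the reactant at its lowest located minimum at ωB97X-D/def2-TZVP//B3LYP-D3(BJ)/def2-SVP in the gas phase that comes to 5.3 kcal/mol. The step as a whole shows a -56.4 kcal/mol reaction energy in electronic energy between the separate, relaxed molecules of the two sides at ωB97X-D/def2-TZVP//B3LYP-D3(BJ)/def2-SVP in the gas phase. In electronic energy in the gas phase, the change from B3LYP-D3(BJ)/def2-SVP to ωB97X-D/def2-TZVP//B3LYP-D3(BJ)/def2-SVP moves the barrier, counted from the reactant at its lowest located minimum, by 0.0 kcal/mol, which counts as about the same.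

B: And M06-2X/def2-TZVP?

A: There the step shows a barrier in electronic energy above the reactant at its lowest located minimum at M06-2X/def2-TZVP//B3LYP-D3(BJ)/def2-SVP in the gas phase that comes to 6.4 kcal/mol. Between its two sides stands a -53.7 kcal/mol reaction energy in electronic energy between the separate, relaxed molecules of the two sides at M06-2X/def2-TZVP//B3LYP-D3(BJ)/def2-SVP in the gas phase. In electronic energy in the gas phase, the change from B3LYP-D3(BJ)/def2-SVP to M06-2X/def2-TZVP//B3LYP-D3(BJ)/def2-SVP raises the barrier, counted from the reactant at its lowest located minimum, by 1.1 kcal/mol.

B: Which level remains?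

A: ωB97M-V/def2-TZVP remains. It gives a barrier in electronic energy above the reactant at its lowest located minimum at ωB97M-V/def2-TZVP//B3LYP-D3(BJ)/def2-SVP in the gas phase that comes to 4.1 kcal/mol. For the whole step it gives a -58.0 kcal/mol reaction energy in electronic energy between the separate, relaxed molecules of the two sides at ωB97M-V/def2-TZVP//B3LYP-D3(BJ)/def2-SVP in the gas phase. In electronic energy in the gas phase, the change from B3LYP-D3(BJ)/def2-SVP to ωB97M-V/def2-TZVP//B3LYP-D3(BJ)/def2-SVP lowers the barrier, counted from the reactant at its lowest located minimum, by 1.1 kcal/mol.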